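`[H]/N=[C:6](/C)[CH2:3]/[CH:8]=[CH:9]\C`

Student's question: what does a hydroxy group on C8 do to the shift of the imine carbon C6 from C3 to C9?

Begin with what the drawing tells you. In the hydrogen member, `[H]/N=[C:6](/C)[CH2:3]/[CH:8]=[CH:9]\C`, the imine carbon C6 carries the nitrogen and a methyl group and is joined to the methylene carbon C3. C3 is bonded to C8, and C8 is double-bonded to C9, which bears a methyl group. In the step, C6-C9 forms and C3-C6 breaks, while C3-C8 rises to a double bond and C8-C9 drops to a single bond. The reacting atoms form a ring of four atoms at the transition state.

The hydroxy member, `[H]/N=[C:6](/C)[CH2:3]/[C:8](O)=[CH:9]\C`, differs in one group: C8 carries a hydroxy group in place of hydrogen. C8 stands next to both C3 and C9, the two atoms that exchange the bond to C6.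

What might that group do? The forecaster pictured C6 loosely held at both ends of the allyl unit. The forecaster reasoned that this allyl part would carry radical-like or cation-like character. The forecaster argued that the oxygen lone pair would feed into C8 and stabilize that fragment, but this premise is mistaken: an allyl radical or cation carries its unpaired electron or charge on the end carbons, C3 and C9, and gains little from a donor on the middle carbon. In the forecaster's view, the hydroxy hydrogen should also come within reach of the imine nitrogen and add further stabilization. On that reasoning, the hydrogen member would have neither kind of help. The forecaster expected the hydroxy member to have the lower barrier and to differ by a stated gap.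

Unless something else is named, an energy here is an electronic energy at ωB97M-V/def2-TZVP on geometries from B3LYP-D3(BJ)/def2-SVP in the gas phase, and a barrier is counted from the minimum at the reactant end of the path. On which member comes out below the other, the blind forecast that the hydroxy member would have the lower barrier holds: the barrier in electronic energy above the minimum at the reactant end of the path at ωB97M-V/def2-TZVP//B3LYP-D3(BJ)/def2-SVP in the gas phase for the hydroxy member, 76.2 kcal/mol, is lower than that for the hydrogen member, 82.9 kcal/mol. The blind forecast of 5.0 kcal/mol for the gap by which the hydroxy member would lie below the other, both barriers taken in electronic energy above the minimum at the reactant end of the path at ωB97M-V/def2-TZVP//B3LYP-D3(BJ)/def2-SVP in the gas phase, came out 1.7 kcal/mol too small, which counts as a hit. Going from the hydrogen member to the hydroxy member, the barrier in electronic energy above the minimum at the reactant end of the path at ωB97M-V/def2-TZVP//B3LYP-D3(BJ)/def2-SVP in the gas phase of the hydroxy member lies 6.7 kcal/mol below that of the hydrogen member.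

Now look at the two transition states, one bond at a time. The bond orders are of Wiberg's kind, in the IAO basis, at B3LYP-D3(BJ)/def2-SVP. C3-C6 is the bond that breaks. The hydrogen member has a C3-C6 distance of 2.20 Å at the transition state of the hydrogen member, and the hydroxy member has a C3-C6 distance of 2.17 Å at the transition state of the hydroxy member.

Then take C6-C9, the bond that forms. The two members are about the same in the C6-C9 distance and the mean share of their change in bond order that the two forming and breaking bonds have made, all at the transition state. Within each member, at the transition state of the hydrogen member, C3-C6 is further along than C6-C9, and C3-C6 is further along than C6-C9 at the transition state of the hydroxy member. As for the place of the saddle point along the path, the transition state is central in both members.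

How evenly do the two bonds change? Here the synchronicity at the transition state of the hydroxy member, 0.58, is larger than that at the transition state of the hydrogen member, 0.48.

Next, ask where the step ends. For the two products, the reaction energy in electronic energy between the minima at the two ends of the path at ωB97M-V/def2-TZVP//B3LYP-D3(BJ)/def2-SVP in the gas phase for the hydroxy member, -1.1 kcal/mol, is lower than that for the hydrogen member, 1.3 kcal/mol.

One last pair of energies lets you see how the effect depends on the method. The hydrogen member has a barrier of 76.8 kcal/mol in electronic energy above the minimum at the reactant end of the path at B3LYP-D3(BJ)/def2-SVP in the gas phase for the hydrogen member. The hydroxy member has a barrier of 70.6 kcal/mol in electronic energy above the minimum at the reactant end of the path at B3LYP-D3(BJ)/def2-SVP in the gas phase for the hydroxy member.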